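Which bonds have to be made and broken in `C/[CH:3]=[CH:7]/[CH:8]=[CH2:2].O=C1OC(=O)[CH:5]=[CH:6]1>>C[C@@H:3]1[CH:7]=[CH:8][CH2:2][C@@H:6]2C(=O)OC(=O)[C@H:5]12`, and how high is the barrier of this step?

As drawn, from left to right, this step is a Diels-Alder reaction.

C2-C6 and C3-C5 have to be made: these are the two new bonds of the step, and each joins an end carbon of the diene to an alkene carbon of the other molecule. No bond has to be broken outright. Three double bonds are given up instead: C2-C8 drops to a single bond, C7-C3 drops to a single bond, and C6-C5 drops to a single bond. C8-C7, the single bond drawn at the centre of the diene, rises to a double bond.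

The diene `[CH2:2]=[CH:8]/[CH:7]=[CH:3]/C` is an open chain of five carbons. C2 is its methylene end. C3, its other end, carries a methyl group and one hydrogen, and the C7-C3 double bond is drawn trans, with the methyl group and C8 on opposite sides. C7 and C8 each bear one hydrogen. The other molecule, maleic anhydride `O=C1[CH:6]=[CH:5]C(=O)O1`, is a five-membered ring of four carbons and one oxygen. C5 and C6 are its alkene carbons, each bearing one hydrogen and each bonded to a carbonyl carbon, and the two carbonyl carbons are linked through the ring oxygen.

The transition state is endo, and its reacting atoms form a ring of six atoms.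

The product `C[C@@H:3]1[CH:7]=[CH:8][CH2:2][C@@H:6]2C(=O)OC(=O)[C@H:5]12` holds a new six-membered ring of carbon atoms, closed by C2-C6 and C3-C5 and fused at C5 and C6 to the anhydride ring. Its one double bond is C8-C7, and C3, C5 and C6 are stereocentres.

Gas phase, electronic energies, barriers from the separated molecules; the geometries come from B3LYP-D3(BJ)/def2-SVP. 4.1 kcal/mol at B3LYP-D3(BJ)/def2-SVP, 11.1 kcal/mol at ωB97M-V/def2-TZVP: this step's barrier moves by +7.0 kcal/mol between the two. That move has a median of +6.7 kcal/mol in its class (3,831 steps computed alike) and runs from +4.2 kcal/mol to +8.0 kcal/mol in eight of ten: this step lies inside that span. In eight of ten or more of these steps the class's median, added to the barrier at B3LYP-D3(BJ)/def2-SVP, gave the barrier at ωB97M-V/def2-TZVP to within 2.5 kcal/mol: on a next step of the class computed alike allow for that much. For this step the sum is 10.8 kcal/mol and the barrier at ωB97M-V/def2-TZVP 11.1 kcal/mol: 0.3 kcal/mol apart, within the allowance.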